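In `CC1(C(F)F)C[C:9](=[O+:2][O-:5])C1>>CC1(C(F)F)C[C:9]2(C1)[O:2][O:5]2`, C9-O5 has to form, and C9-O2 drops to a single bond. The step drawn here, read from left to right, is a closure of a carbonyl oxide to a dioxirane. The reactant is built on a four-membered carbocycle. One ring carbon, C9, carries the carbonyl oxide unit: it is doubly bonded to O2, which bears a formal positive charge and is bonded in turn to O5, which bears a formal negative charge. C9 has no hydrogen; its two remaining bonds go to the ring methylene groups, one on each side. Across the ring from C9 stands a quaternary carbon with a methyl group and a difluoromethyl group. O5 is the terminal atom of the chain C9, O2, O5. The product is a spiro compound: the new bond closes a three-membered ring of C9, O2 and O5, and C9, now the spiro atom, bears two oxygens and two ring methylene groups. Both oxygens are neutral, and the product carries no formal charges. B3LYP-D3(BJ)/def2-SVP, gas phase, for energies, geometries and harmonic frequencies alike; in this class one molecule passes through the saddle point, and both barriers count from the reactant at its lowest located minimum. At absolute zero the vibrations still hold energy, the zero-point energy; its change up to the saddle point corrects the electronic barrier. For this step the calculation gives 20.6 kcal/mol in electronic energy and 19.6 kcal/mol with zero-point energy: its correction is -1.0 kcal/mol. A median correction of -0.9 kcal/mol comes from 32 counted steps of the class; the range -1.4 kcal/mol to -0.7 kcal/mol covers four of five; the step told here lies inside that range. Expect a further step's barrier with zero-point energy to be its electronic barrier less 0.9 kcal/mol, with a margin of 0.5 kcal/mol, as in at least four of five counted steps of the class. On this step the rule predicts 19.7 kcal/mol, the calculation finds 19.6 kcal/mol, 0.1 kcal/mol away, inside the margin.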